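Take the reaction as drawn, `C[SiH:2](C)[CH2:9][C:6](c1cccc(C=O)c1)=[O:3]>>C[SiH:2](C)[O:3][C:6](c1cccc(C=O)c1)=[CH2:9]`. What sits at the reacting atoms? On the left, Si2 bears two methyl groups and one hydrogen, and its fourth bond goes to C9. C9 is a methylene carbon that links Si2 to C6. C6 is a carbonyl carbon, with its double bond to O3 and a single bond to a benzene ring. As drawn, from left to right, this step is a 1,3-shift of a silyl group from carbon to oxygen.

What else stands on that ring? Count round from the ring carbon attached to C6 and you reach an aldehyde group at the meta position. That group carries no labels, and you see it drawn the same on both sides of the arrow. How many atoms take part in the change? Four: Si2, C9, C6 and O3. In the reactant they form an open chain, with Si2 at one end and O3 at the other, and the new bond joins those two ends. Which bonds change, then? Si2-O3 forms and Si2-C9 breaks. C9-C6 rises to a double bond, and C6-O3 drops to a single bond. What do you have on the right? A silyl enol ether, in which O3 bridges Si2 and C6. Si2 now bears O3 in place of C9, along with its two methyl groups and its hydrogen. C6 keeps the ring, and C9 is a methylene end on the new carbon-carbon double bond.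

The geometries come from B3LYP-D3(BJ)/def2-SVP; the barriers, electronic energies in the gas phase, count from the reactant at its lowest located minimum. -3.2 kcal/mol: by so much this step's barrier moves from B3LYP-D3(BJ)/def2-SVP, 32.9 kcal/mol, to ωB97M-V/def2-TZVP, 29.7 kcal/mol. That move has a median of -3.5 kcal/mol in its class (83 steps computed alike) and runs from -4.1 kcal/mol to -2.8 kcal/mol in eight of ten: this step lies inside that span. A next step of this class computed alike: its barrier at B3LYP-D3(BJ)/def2-SVP plus the class's median, give or take 0.7 kcal/mol, is what to expect at ωB97M-V/def2-TZVP: it held in eight of ten or more of these steps. This step's own sum, 29.4 kcal/mol, misses its barrier at ωB97M-V/def2-TZVP by 0.3 kcal/mol: within the allowance; with nothing added the two barriers lie 3.2 kcal/mol apart; this step is one of the 83 steps counted.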